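Which bonds change in this step, and what stands on each side of it?

In the drawing, `COc1ccccc1[C:9]1=[C:6](C#N)[C@H:8]2O[C@@H:4]1[CH:1]=[CH:2]2>>COc1ccccc1[C:9]#[C:6]C#N.o1[cH:8][cH:2][cH:1][cH:4]1`, C9 carries an ortho-methoxyphenyl ring, C6 carries a cyano group, and C8 and C4 each carry one hydrogen.

As drawn, from left to right, this step is a retro-Diels-Alder loss of an alkyne from a 7-oxanorbornadiene to a furan.

On the left stands one molecule, `COc1ccccc1[C:9]1=[C:6](C#N)[C@@H:8]2[CH:2]=[CH:1][C@H:4]1O2`: a six-membered carbon ring spanned by a one-atom oxygen bridge. The bridge ends at C8 and C4, the two stereocentres of the reactant, and these two carbons are the neighbours of C6 and C9 respectively. The bridged skeleton has two carbon-carbon double bonds, C9-C6 and C2-C1.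

On the right stand two molecules. `COc1ccccc1[C:9]#[C:6]C#N` is the alkyne, built on C9 and C6. `[cH:1]1[cH:2][cH:8]o[cH:4]1` is the furan. The furan is a five-membered ring of four carbons and one oxygen. Its four carbons are C8, C2, C1 and C4, and neither C8 nor C4 is a stereocentre there.

Two bonds break: C8-C6 and C4-C9. No pair of atoms that was unbonded on the left is bonded on the right. The remaining changes lie in bonds that already exist: C9-C6 rises to a triple bond, C8-C2 and C1-C4 each rise to a double bond, and C2-C1 drops to a single bond.

Both reaction energies are differences between the separate, relaxed molecules of the two sides, product side less reactant side; in this class one molecule becomes two; energies, geometries and harmonic frequencies alike come from B3LYP-D3(BJ)/def2-SVP, gas phase. This step's reaction energy: 13.8 kcal/mol in electronic energy, 10.8 kcal/mol with zero-point energy; the correction is -3.0 kcal/mol. The correction is a change in zero-point energy, the energy that every vibration keeps even at absolute zero: two molecules made from one have fewer vibrations together than the one had. Over all 8,144 computed steps in which one molecule becomes two, whatever their class, none larger than 24 non-hydrogen atoms, the median of the corrections is -3.8 kcal/mol and four in five fall between -5.0 kcal/mol and -2.4 kcal/mol; for any such step of a class not counted here: take 3.8 kcal/mol off its electronic reaction energy; margin 1.4 kcal/mol. Among 242 counted steps of this class the median correction is -3.8 kcal/mol; -4.4 kcal/mol to -3.0 kcal/mol holds four in five; this step's own correction lies at the upper end of that range. The finer rule puts the reaction energy with zero-point energy of a further step of the class at its electronic reaction energy less 3.8 kcal/mol, margin 0.8 kcal/mol, as far as that range reaches from the median; such a margin covers the correction alone and says nothing of how accurate either reaction energy is. The coarser rule, worked on this step, gives 10.0 kcal/mol where the calculation has 10.8 kcal/mol: 0.8 kcal/mol apart, inside the coarser rule's margin of 1.4 kcal/mol. With the class's median instead, 13.8 kcal/mol less 3.8 kcal/mol makes 10.0 kcal/mol, 0.8 kcal/mol away from the computed 10.8 kcal/mol, inside the class's margin of 0.8 kcal/mol; of the two rules neither lands nearer.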